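`C1CC1[C:8]#[N+:5][O-:9].C[C:2](C)=[CH2:3]`

Student: When somebody quotes "the barrier" of this cycloaddition, which number do they mean?

Tutor: Begin with the bonds. C8-C3 forms and O9-C2 forms, and that joins `[O-:9][N+:5]#[C:8]C1CC1` and `[CH2:3]=[C:2](C)C` into `C[C:2]1(C)[CH2:3][C:8](C2CC2)=[N:5][O:9]1`. In the drawn structures C8-N5 drops to a double bond and C3-C2 drops to a single bond. At the transition state the reacting atoms C8, N5, O9, C2 and C3 form a ring of five atoms. There is one saddle point, then. How high does it lie, in which kind of energy, and counted from where?

A convention comes before any number: energies are given in electronic energy at ωB97M-V/def2-TZVP//B3LYP-D3(BJ)/def2-SVP in the gas phase, unless something else is named, and a barrier is counted from the separated molecules. In that convention the saddle point stands as a 12.9 kcal/mol barrier in electronic energy above the separated molecules at ωB97M-V/def2-TZVP//B3LYP-D3(BJ)/def2-SVP in the gas phase.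

Now the kind of energy is changed, and the zero is kept. With the vibrations at their zero point included, the calculation finds a 13.6 kcal/mol barrier in electronic energy with zero-point energy above the separated molecules at ωB97M-V/def2-TZVP//B3LYP-D3(BJ)/def2-SVP in the gas phase. The thermal terms then lead to a 13.2 kcal/mol barrier in enthalpy above the separated molecules at ωB97M-V/def2-TZVP//B3LYP-D3(BJ)/def2-SVP in the gas phase.

The free energy of activation is the difference in free energy between the transition state and the chosen starting point, and it is the quantity that enters the rate constant. For this step the computed value is a 25.2 kcal/mol barrier in free energy (harmonic, 1 atm) above the separated molecules at ωB97M-V/def2-TZVP//B3LYP-D3(BJ)/def2-SVP in the gas phase. How are the softest vibrations handled? Treating them the other way yields a 25.9 kcal/mol barrier in free energy (low modes after Grimme, 1 atm) above the separated molecules at ωB97M-V/def2-TZVP//B3LYP-D3(BJ)/def2-SVP in the gas phase. Which standard state is meant? With the other standard state the same saddle point appears as a 24.0 kcal/mol barrier in free energy (low modes after Grimme, 1 M) above the separated molecules at ωB97M-V/def2-TZVP//B3LYP-D3(BJ)/def2-SVP in the gas phase.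

The last question is the starting point of the count. The two partners can meet in a complex on the way to the ring. From that zero the optimised structures give a 17.6 kcal/mol barrier in electronic energy above the complex of the two partners at ωB97M-V/def2-TZVP//B3LYP-D3(BJ)/def2-SVP in the gas phase. As for the distance between the two zeros, counted from the complex of the two partners the barrier in electronic energy at B3LYP-D3(BJ)/def2-SVP in the gas phase is 6.4 kcal/mol higher than counted from the separated molecules. The depth of the complex is no sharp number here: in a double-zeta basis close partners borrow each other's basis functions, and that lowers both the complex and the transition state by a few kcal/mol against the separated molecules.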